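`CC[C:6](=O)[CH:3]=[O:8]`

Three atoms, C6, C3 and O8, make up the ring in which the bonds change at the saddle point of this step. In the reactant `CC[C:6](=O)[CH:3]=[O:8]`, the ketone carbon C6 carries an ethyl group and its own carbonyl oxygen, and it is joined to the aldehyde carbon C3, which in turn is double-bonded to O8. In the product `CC[C:6](=O)[O+:8]=[CH-:3]` the acyl carbon is attached to O8, and C3 remains bonded to O8 and to its hydrogen alone. As drawn, O8 then bears a formal positive charge and C3 a formal negative one. The acyl group thus moves from the carbon to the oxygen of the aldehyde unit: C6-O8 forms and C6-C3 breaks in the same step. The whole change reads `CC[C:6](=O)[CH:3]=[O:8]>>CC[C:6](=O)[O+:8]=[CH-:3]`.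

The saddle point and the minima on both sides of it were optimised at B3LYP-D3(BJ)/def2-SVP, and every other level discussed below is a single point on those structures. What is open is of two kinds. How high does the saddle point of such a shift stand above the reactant minimum? And how does the number differ among the three levels applied to this case?

A word on conventions comes beforehand: energies are given in electronic energy at B3LYP-D3(BJ)/def2-SVP in the gas phase, unless something else is named, and a barrier is counted from the minimum at the reactant end of the path.

For the height of the saddle point, keeping the structures of the saddle point and of the minima on both sides as B3LYP-D3(BJ)/def2-SVP gave them, the barrier in electronic energy above the minimum at the reactant end of the path in the gas phase is 67.8 kcal/mol at B3LYP-D3(BJ)/def2-SVP, 67.3 kcal/mol at B3LYP/def2-SVP and 65.4 kcal/mol at ωB97M-V/def2-TZVP.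

The reaction energies belong to a separate question, namely where the charge-separated product lies relative to the dicarbonyl compound. At the geometry's own level the calculation gives a reaction energy in electronic energy between the minima at the two ends of the path at B3LYP-D3(BJ)/def2-SVP in the gas phase that comes to 55.6 kcal/mol. Leaving out the dispersion term yields a reaction energy in electronic energy between the minima at the two ends of the path at B3LYP/def2-SVP//B3LYP-D3(BJ)/def2-SVP in the gas phase that comes to 55.4 kcal/mol. The third treatment returns a reaction energy in electronic energy between the minima at the two ends of the path at ωB97M-V/def2-TZVP//B3LYP-D3(BJ)/def2-SVP in the gas phase that comes to 52.2 kcal/mol.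

The shifts of the barrier against the geometry's own level are taken in the same order of levels. As for the dispersion correction, at B3LYP-D3(BJ)/def2-SVP, in electronic energy, the D3(BJ) dispersion term moves the barrier, counted from the minimum at the reactant end of the path, by 0.4 kcal/mol, which counts as about the same. For the remaining level, set against B3LYP-D3(BJ)/def2-SVP, ωB97M-V/def2-TZVP//B3LYP-D3(BJ)/def2-SVP lowers the barrier, counted from the minimum at the reactant end of the path, by 2.4 kcal/mol, both in electronic energy in the gas phase.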